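`N#CC[C:9]1=[C:3](Cl)[CH2:2][O:4][C:6](=O)[CH2:8]1>>N#CC[C:9]([C:3](Cl)=[CH2:2])=[CH2:8].O=[C:6]=[O:4]`

`CO[C:9]1=[C:3](Cl)[CH2:2][O:4][C:6](=O)[CH2:8]1>>CO[C:9]([C:3](Cl)=[CH2:2])=[CH2:8].O=[C:6]=[O:4]`

As drawn, from left to right, either reaction is a retro-hetero-Diels-Alder loss of carbon dioxide from a 3,6-dihydro-2-pyranone to a diene.

The single change between the two structures is the group on C9: a cyanomethyl group in the cyanomethyl member, a methoxy group in the methoxy member. Each reactant is a six-membered ring of C9, C3, C2, O4, C6 and C8, with a carbonyl oxygen on C6, a chlorine on C3 and a ring double bond between C9 and C3. The labels are the same in both members, and so is the bond change. The ring opens at two places: C8-C6 breaks and C2-O4 breaks, and no bond forms between atoms that were apart. As drawn, C8-C9 rises to a double bond, C3-C2 rises to a double bond, O4-C6 rises to a double bond, and C9-C3 drops to a single bond. The varied group stands on C9, an atom that keeps all its neighbours, and C9 is next to C8, which loses its bond to C6. The products are carbon dioxide, built from C6, O4 and the carbonyl oxygen, and an open-chain diene whose two double bonds are C3-C2 and C8-C9, joined through C9-C3. The chlorine stays on C3 and the varied group on C9.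

Each structure is the one optimised at B3LYP-D3(BJ)/def2-SVP, whatever the level of its energy; electronic energy and the gas phase apply to every barrier here; at 1.0 kcal/mol or less a gap counts as too close to call; either member's barrier starts from the reactant at its lowest located minimum. The cyanomethyl member comes to a barrier of 43.7 kcal/mol at B3LYP-D3(BJ)/def2-SVP, the methoxy member to one of 32.5 kcal/mol; the methoxy member's is the lower by 11.2 kcal/mol. At ωB97M-V/def2-TZVP the calculation gives 48.9 kcal/mol for the cyanomethyl member and 35.8 kcal/mol for the methoxy member; between the two lies a gap of 13.1 kcal/mol, the methoxy member being the lower. Going from B3LYP-D3(BJ)/def2-SVP to ωB97M-V/def2-TZVP, the barrier of the cyanomethyl member moves by +5.2 kcal/mol, that of the methoxy member by +3.3 kcal/mol: the gap (the methoxy member's barrier less the cyanomethyl member's) goes from -11.2 kcal/mol to -13.1 kcal/mol and so moves by 1.9 kcal/mol. Across 387 counted pairs of 306 reactions in this class, the sizes of the moves have these medians: 5.7 kcal/mol for a barrier, 0.6 kcal/mol for a gap; for eight of ten gaps the move is 1.3 kcal/mol or less; among the 267 pairs with a called gap at B3LYP-D3(BJ)/def2-SVP the order is the same at ωB97M-V/def2-TZVP for 226, the other way round for none and too close to call for 41; the count takes in this pair too. Where a further pair of the class comes in, carry the gap over from B3LYP-D3(BJ)/def2-SVP to ωB97M-V/def2-TZVP unchanged and allow 1.3 kcal/mol, which covers eight cases of ten; a barrier by itself moves by 5.7 kcal/mol in the median, at least twice as far as a gap (0.6 kcal/mol); what is counted is what the change of level does to a pair's gap, not the error of either level. This pair's own move of the gap, 1.9 kcal/mol, lies beyond the 1.3 kcal/mol that covers eight cases of ten; the pair's order holds: the methoxy member has the lower barrier at B3LYP-D3(BJ)/def2-SVP and at ωB97M-V/def2-TZVP.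

How often such an estimate holds was counted on some computed cases of the class; for further cases it may hold less often.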